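The bonds to be made and broken are read off the labelled reaction `COC(=O)[CH-:5][S@+:6](C)[CH2:8][C:2](C(F)(F)F)=[CH2:7]>>COC(=O)[C@H:5]([CH2:7][C:2](C(F)(F)F)=[CH2:8])[S:6]C`. The step drawn here, read from left to right, is a [2,3]-sigmatropic rearrangement of an allylic sulfonium or ammonium ylide. C7-C5 forms and C8-S6 breaks; these are the two bonds that change outright, and the other two changes lie in the carbon chain between them. C2-C8 rises to a double bond, and C7-C2 drops to a single bond. The reactant is one molecule, and both partners of the new bond, C5 and C7, stand in it already, linked through S6, C8 and C2. C5 is the carbon with the formal negative charge. It bears one hydrogen and a methyl ester group, and it is bonded to S6. S6 carries the formal positive charge and three carbon substituents: C5, a methyl group and the methylene carbon C8. Its configuration is specified in the drawing. C8 links S6 to C2, an alkene carbon that bears a trifluoromethyl group and is doubly bonded to the terminal methylene carbon C7. The two formal charges stand on adjacent atoms, and the molecule as a whole is neutral. The product is a thioether with no formal charges. Its C5 is a stereocentre bearing hydrogen, the ester group, S6 and C7; S6 bears the methyl group and C5; C7 is a methylene carbon joining C5 to C2; and C8 is the terminal methylene carbon of the alkene, on a C2 that still bears the trifluoromethyl group. On geometries from B3LYP-D3(BJ)/def2-SVP throughout: electronic energies in the gas phase, with barriers from the reactant at its lowest located minimum. From B3LYP-D3(BJ)/def2-SVP to B3LYP-D3(BJ)/def2-TZVP this step's barrier goes from 6.5 kcal/mol to 8.2 kcal/mol: by +1.7 kcal/mol. In its class, 31 steps computed alike, the same change comes to +1.7 kcal/mol in the median and to between -0.1 kcal/mol and +2.3 kcal/mol in eight of ten: this step lies inside that span. What to allow for on a next step of this class computed alike: 1.8 kcal/mol around the barrier at B3LYP-D3(BJ)/def2-SVP with the class's median added, as in eight of ten or more of these steps. For this step the sum is 8.2 kcal/mol and the barrier at B3LYP-D3(BJ)/def2-TZVP 8.2 kcal/mol: 0.0 kcal/mol apart, within the allowance; without the median added the miss is 1.7 kcal/mol; this step is itself among the 31 steps counted.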